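The case discussed here is one cycloaddition in four versions, and it begins with what the drawings show. The cyclopropyl member serves as the drawn example: `[CH2:3]=[CH:8][CH:7]=[CH2:1].C/[N:6]=[CH:4]/C1CC1>>C[N:6]1[CH2:1][CH:7]=[CH:8][CH2:3][C@@H:4]1C1CC1`. Every member pairs the same diene, `[CH2:3]=[CH:8][CH:7]=[CH2:1]`, with an imine. The diene ends, C1 and C3, carry only hydrogen, and the inner carbons, C7 and C8, carry one hydrogen each. In the imine, N6 carries a methyl group, and C4 carries one hydrogen and the group that varies. That group is bonded directly to a reacting atom.

Two bonds form: C3-C4 joins one diene end to the carbon of the imine, and C1-N6 joins the other end to its nitrogen. As drawn, C4-N6 drops to a single bond, as do C3-C8 and C7-C1, and C8-C7 rises to a double bond. At the transition state the reacting atoms form a ring of six atoms. In the product, C4 bears four different groups.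

What differs between the members is that one group on C4. The four imines can be set in a row: `C/[N:6]=[CH:4]/C1CC1`, `C/[N:6]=[CH:4]/C1CCC1`, `C/[N:6]=[CH:4]/C1OCCO1` and `C/[N:6]=[CH:4]/c1cccc(F)c1`. Read as drawn, their groups fall into three kinds. The cyclopropyl and cyclobutyl groups are saturated carbon rings, of three and of four atoms, and they differ by one methylene unit. The 1,3-dioxolan-2-yl group is a saturated ring of five atoms, in which the attached carbon stands between two oxygens. The 3-fluorophenyl group is a benzene ring of six atoms, with the fluorine two ring bonds from the attached carbon. The attached carbon bears a hydrogen in the first two kinds and none in the third. In no member is an oxygen or a fluorine bonded to a reacting atom. The atoms that take up the new bonds are the same throughout, and the variation lies entirely in the group on C4.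

Three questions are open. How high is the climb to the transition state in each member? Does any other quantity change along with it, such as the reaction energy, the length of a forming bond or a charge? And how far has each new bond come at the saddle point? A comparison of four members can show which quantities run alongside the climb in these members, and it gives no cause for any one of them.

Here the level is ωB97M-V/def2-TZVP//B3LYP-D3(BJ)/def2-SVP in the gas phase, energies are told in electronic energy and a barrier is measured from the separated molecules, save where something else is named. For the climb itself, in rising order of the barrier in electronic energy above the separated molecules at ωB97M-V/def2-TZVP//B3LYP-D3(BJ)/def2-SVP in the gas phase: the 1,3-dioxolan-2-yl member, 21.6 kcal/mol; the 3-fluorophenyl member, 23.1 kcal/mol, and the cyclobutyl member, 23.4 kcal/mol, about the same; the cyclopropyl member, 25.2 kcal/mol. These values span a range of 3.6 kcal/mol between the lowest and the highest value of the barrier in electronic energy above the separated molecules at ωB97M-V/def2-TZVP//B3LYP-D3(BJ)/def2-SVP in the gas phase in the series.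

The reaction energy is the first quantity to set beside that order. Each member closes the same ring from the same diene. On the product side, in rising order of the reaction energy in electronic energy between the separate, relaxed molecules of the two sides at ωB97M-V/def2-TZVP//B3LYP-D3(BJ)/def2-SVP in the gas phase: the 1,3-dioxolan-2-yl member, -35.5 kcal/mol; the cyclobutyl member, -32.7 kcal/mol, and the cyclopropyl member, -32.5 kcal/mol, and the 3-fluorophenyl member, -32.1 kcal/mol, about the same.

The next questions go to the transition states themselves. By bond order is meant the Wiberg bond order in the IAO basis, by charge the IAO charge, at B3LYP-D3(BJ)/def2-SVP. How long is the forming C3-C4 bond in each member? In the optimised structures, in rising order of the length of C3-C4 at the transition state: the 1,3-dioxolan-2-yl member, 2.28 Å; the cyclobutyl member, 2.50 Å; the cyclopropyl member, 2.65 Å; the 3-fluorophenyl member, 2.70 Å. Does the barrier go with that distance here?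

Among the four members, in four of the five pairs that differ in both, the lower barrier in electronic energy above the separated molecules at ωB97M-V/def2-TZVP//B3LYP-D3(BJ)/def2-SVP in the gas phase goes with the shorter C3-C4 distance at the transition state, in the other one with the longer.

The bond orders of the two forming bonds come next. Where on the path do these saddle points stand? The transition state is early in all four members. Which of C3-C4 and C1-N6 has come further in each member? At the transition state of the cyclopropyl member, C1-N6 is further along than C3-C4. There, C1-N6 has covered 55% of the way to its product bond order at the transition state of the cyclopropyl member, and C3-C4 has covered 22% of the way to its product bond order. At the transition state of the cyclobutyl member, C1-N6 is further along than C3-C4, and C1-N6 has covered 50% of the way to its product bond order at the transition state of the cyclobutyl member. In the same structure, C3-C4 has covered 26% of the way to its product bond order. C1-N6 is further along than C3-C4 at the transition state of the 3-fluorophenyl member. Its values are these: C1-N6 has covered 55% of the way to its product bond order at the transition state of the 3-fluorophenyl member, and C3-C4 has covered 19% of the way to its product bond order. The group with the two oxygens has its own pair of values: C3-C4 has covered 34% of the way to its product bond order at the transition state of the 1,3-dioxolan-2-yl member, and C1-N6 has covered 42% of the way to its product bond order.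

The last quantity is the charge on N6, the imine nitrogen that receives the new bond from C1. Which charge does N6 carry in each member? The calculation places a charge of -0.17 e on N6 at the transition state of the cyclopropyl member beside a charge of -0.20 e on N6 at the transition state of the cyclobutyl member. With these stand a charge of -0.18 e on N6 at the transition state of the 3-fluorophenyl member and a charge of -0.25 e on N6 at the transition state of the 1,3-dioxolan-2-yl member. Does the barrier go with the charge on N6 here?

Among the four members, in every pair that differs in both, the lower barrier in electronic energy above the separated molecules at ωB97M-V/def2-TZVP//B3LYP-D3(BJ)/def2-SVP in the gas phase goes with the more negative charge on N6 at the transition state; in one further pair the barrier differs though that charge does not.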